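What stands on the atoms of this ring? The reactant `O=[c:7]1[o:1][n:3][c:4]([CH2:9]CC(F)(F)F)[o:2]1` is a five-membered ring of C7, O1, N3, C4 and O2. C7 carries an exocyclic carbonyl oxygen and is bonded to both ring oxygens, O1 and O2. C4 stands between N3 and O2 and carries the side chain through its methylene carbon C9. That chain runs on through a second methylene group and ends in a trifluoromethyl group. N3 bears no substituent: its only neighbours are O1 and C4.

What does the step make of this ring? As drawn, the step is `O=[c:7]1[o:1][n:3][c:4]([CH2:9]CC(F)(F)F)[o:2]1>>O=[C:7]=[O:1].FC(F)(F)C[CH2:9][N:3]=[C:4]=[O:2]`. The right-hand side holds two molecules and no ring. One is carbon dioxide, built from C7, O1 and the exocyclic oxygen. The other is an isocyanate, in which N3 stands between C9 and C4, and O2 stays on C4 as the terminal oxygen. The rest of the chain, with its trifluoromethyl group, passes through the step unchanged.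

Which bonds have to change for that? Three bonds break and one forms. N3-O1 breaks and C7-O2 breaks, and these two cuts open the ring and free the fragment around C7. C9-C4 breaks and C9-N3 forms, which carries the side chain from the carbon to the neighbouring nitrogen. C4-O2 rises to a double bond, and O1-C7 rises to a double bond. The neighbours tell the same thing atom by atom: C4 has three in the reactant, N3, O2 and C9, and two in the isocyanate, N3 and O2. C7 has three in the reactant and two in carbon dioxide.

How high is the saddle point on the way to these two molecules?

No structure was relaxed in a solvent: each number there rests on single points at the gas-phase geometries and is set against the gas phase; energies are electronic, at B3LYP-D3(BJ)/def2-SVP, the barrier counted from the minimum at the reactant end of the path; 0.5 kcal/mol or less counts as about the same. The calculation gives the step a barrier of 38.4 kcal/mol in the gas phase.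

For acetonitrile, the conductor-like model raises the barrier by 1.7 kcal/mol; SMD raises it by 1.8 kcal/mol. For toluene, the conductor-like model raises the barrier by 0.9 kcal/mol; SMD raises it by 0.9 kcal/mol. Acetonitrile leaves the barrier 0.8 kcal/mol above where toluene leaves it, both in the conductor-like model.

The charges are IAO charges. The labelled atoms are, as drawn, the five ring atoms C7, O1, N3, C4 and O2 and the methylene carbon C9 of the side chain; at them C9-N3 forms, C9-C4, N3-O1 and C7-O2 break, and C4-O2 and O1-C7 rise to double bonds. The labelled atoms bear 0.39 e more charge, whatever its sign, at the transition state than at the reactant end of the path. Of every 100 steps computed alike whose labelled atoms bear over 0.10 e more charge, signs aside, at the transition state, acetonitrile in the conductor-like model lowers the barrier in 64, leaves it about the same in 21 and raises it in 15: this step is one of the 15 with the higher barrier; in SMD acetonitrile raises this step's barrier.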